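`C[N-:5][N+:7]#[C:6]C(F)(F)F.CC[C:3](C)=[CH2:1]`

Student: How high is the barrier of this cycloaddition, and how does the number differ from one level of theory to the next?

Tutor: Begin with the bonds. Two new bonds are needed: C6-C1 forms and N5-C3 forms. The partners are `C[N-:5][N+:7]#[C:6]C(F)(F)F` and `CC[C:3](C)=[CH2:1]`. In the first, N5 carries a methyl group and a formal negative charge, N7 a formal positive charge, and C6 bears the trifluoromethyl group. In the second, C1 is the methylene end of the alkene, and C3 holds a methyl and an ethyl group. As the new bonds are made, C1-C3 drops to a single bond, and C6-N7, drawn triple at the start, is drawn double in `CC[C@:3]1(C)[N:5](C)[N:7]=[C:6](C(F)(F)F)[CH2:1]1`. At the saddle point the reacting atoms C1, C3, N5, N7 and C6 form a ring of five atoms. The saddle point and the minima on both sides were optimised at B3LYP-D3(BJ)/def2-SVP; every other level is a single point on those structures.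

What does the climb to that saddle point cost? A word on conventions: what follows is electronic energy at B3LYP-D3(BJ)/def2-SVP in the gas phase wherever nothing else is named, with each barrier counted from the separated molecules. For the geometry's own level the result is a barrier in electronic energy above the separated molecules at B3LYP-D3(BJ)/def2-SVP in the gas phase that comes to 1.9 kcal/mol.

What do the other levels give for the same step? I take them functional by functional, basis set by basis set. Next stands a barrier in electronic energy above the separated molecules at B3LYP/6-31G(d)//B3LYP-D3(BJ)/def2-SVP in the gas phase that comes to 8.3 kcal/mol. Then comes a barrier in electronic energy above the separated molecules at B3LYP-D3(BJ)/def2-TZVP//B3LYP-D3(BJ)/def2-SVP in the gas phase that comes to 5.4 kcal/mol. After it we have a barrier in electronic energy above the separated molecules at M06-2X/6-31G(d)//B3LYP-D3(BJ)/def2-SVP in the gas phase that comes to 4.9 kcal/mol. Its companion is a barrier in electronic energy above the separated molecules at M06-2X/def2-TZVP//B3LYP-D3(BJ)/def2-SVP in the gas phase that comes to 8.9 kcal/mol. The list closes with a barrier in electronic energy above the separated molecules at ωB97M-V/def2-TZVP//B3LYP-D3(BJ)/def2-SVP in the gas phase that comes to 7.1 kcal/mol.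

How much energy does ring closure set free? The calculation finds a reaction energy in electronic energy between the separate, relaxed molecules of the two sides at B3LYP-D3(BJ)/def2-SVP in the gas phase that comes to -70.9 kcal/mol.

Now the shifts against the geometry's own level, in the same order. In electronic energy in the gas phase, the change from B3LYP-D3(BJ)/def2-SVP to B3LYP/6-31G(d)//B3LYP-D3(BJ)/def2-SVP raises the barrier, counted from the separated molecules, by 6.5 kcal/mol. In electronic energy in the gas phase, the change from B3LYP-D3(BJ)/def2-SVP to B3LYP-D3(BJ)/def2-TZVP//B3LYP-D3(BJ)/def2-SVP raises the barrier, counted from the separated molecules, by 3.5 kcal/mol. In electronic energy in the gas phase, the change from B3LYP-D3(BJ)/def2-SVP to M06-2X/6-31G(d)//B3LYP-D3(BJ)/def2-SVP raises the barrier, counted from the separated molecules, by 3.0 kcal/mol. In electronic energy in the gas phase, the change from B3LYP-D3(BJ)/def2-SVP to M06-2X/def2-TZVP//B3LYP-D3(BJ)/def2-SVP raises the barrier, counted from the separated molecules, by 7.1 kcal/mol. In electronic energy in the gas phase, the change from B3LYP-D3(BJ)/def2-SVP to ωB97M-V/def2-TZVP//B3LYP-D3(BJ)/def2-SVP raises the barrier, counted from the separated molecules, by 5.2 kcal/mol.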